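What did the forecaster have in hand, and what was missing? It had the two drawn structures, `C/[CH:2]=[C:3](/O)[NH:5][C:4](N)=O` and `[H]/[N:5]=[C:3](\O)[CH:2](C)[C:4](N)=O`, and the list of bonds that change. It had no length, no bond order and no energy from any calculation.

The drawings themselves say this. In the reactant the carbamoyl carbon C4 is bonded to N5, and N5 is bonded to C3, which carries the hydroxyl group and a double bond to C2. In the product C4 is attached to C2, which also bears the methyl group. C4-C2 forms and N5-C4 breaks. C3-C2 drops to a single bond, and N5-C3 rises to a double bond. The reacting atoms C4, N5, C3 and C2 close a ring of four atoms at the transition state.

How costly would such a shift be? The forecaster reasoned that a four-centre migration of an acyl-type group should be intrinsically expensive. It reasoned that the carbonyl carbon could take up some electron density from C2, and that this should soften the cost somewhat. The forecaster argued that the amino group on C4 would steady positive character there. Breaking a conjugated amide bond in a four-membered arrangement should, it thought, still leave a high barrier.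

Where would the transition state lie? The forecaster judged the reaction to be roughly thermoneutral, so it expected bond making and bond breaking to be about evenly balanced, a central transition state. It expected the forming bond to be longer than the breaking one, since it thought carbon-carbon bonds run longer than carbon-nitrogen bonds and that the carbon end would engage slightly later.

Now the geometry, one bond at a time. What is the new bond's length at the saddle point? The optimised structure has C4-C2 measuring 2.07 Å at the transition state, on the way to C4-C2 measuring 1.56 Å at the product end of the path. The blind forecast of 2.10 Å for C4-C2 at the transition state came out 0.03 Å too long, which counts as a hit.

And the bond that must go? It starts as N5-C4 measuring 1.40 Å at the reactant end of the path, and the saddle point shows N5-C4 measuring 1.61 Å at the transition state. As for this second length, the forecast of 1.95 Å for N5-C4 came out 0.34 Å too long.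

How far have the two bonds come? A definition is needed here: by bond order is meant the Wiberg bond order in the IAO basis, by charge the IAO charge, at B3LYP-D3(BJ)/def2-SVP. In the calculation, C4-C2 has made 46% of its change in bond order at the transition state, and N5-C4 has made 35% of its change in bond order. By this measure the forming bond is ahead, so the guess that the carbon end would engage slightly later does not hold. Averaged, the two forming and breaking bonds have made 40% of their change in bond order on average. Regarding the position, the blind forecast that the transition state would be central holds: the transition state is central.

What remains is the height, and that needs a convention: barriers are counted from the minimum at the reactant end of the path; unless something else is named they are given in electronic energy, in the gas phase, at M06-2X/def2-TZVP//B3LYP-D3(BJ)/def2-SVP. The climb comes out as a 61.2 kcal/mol barrier in electronic energy above the minimum at the reactant end of the path at M06-2X/def2-TZVP//B3LYP-D3(BJ)/def2-SVP in the gas phase. On that height, the blind forecast of 44.0 kcal/mol for the barrier in electronic energy above the minimum at the reactant end of the path at M06-2X/def2-TZVP//B3LYP-D3(BJ)/def2-SVP in the gas phase came out 17.2 kcal/mol too low.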